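The bonds to be made and broken carry their atom labels in the reaction as drawn: `C[c:1]1nc[cH:5][n:7][n:4]1.COB(OC)[C:9]#[CH:6]>>COB(OC)[c:9]1[c:1](C)nc[cH:5][cH:6]1.[N:7]#[N:4]`. The step drawn here, read from left to right, is a Diels-Alder reaction of a triazine or pyridazine with an alkyne in which dinitrogen leaves in the same kinetic step. From the saddle point the path followed at this level leads down to the aromatic ring and dinitrogen and passes the bicyclic adduct's geometry without stopping at a minimum. Two carbon-carbon bonds have to form, C1-C9 and C5-C6, and two ring bonds of the triazine have to break, C1-N4 and N7-C5. The triazine `C[c:1]1nc[cH:5][n:7][n:4]1` is a six-membered ring of three nitrogen atoms and three carbon atoms. N4 and N7 are neighbours in it; N4 is bonded to C1, and N7 to C5. C1 carries a methyl group and has the unlabelled ring nitrogen as its other neighbour. C5 carries a hydrogen atom and has the unlabelled ring carbon as its other neighbour. The alkyne `[CH:6]#[C:9]B(OC)OC` has a carbon-carbon triple bond between C9 and C6. C9 carries a boron atom with two methoxy groups on it, and C6 carries a hydrogen atom. N4 and N7, cut from the ring, end as the dinitrogen `N#N`, joined by a triple bond, while the C6-C9 triple bond becomes an aromatic ring bond. In the new six-membered ring of `COB(OC)[c:9]1[cH:6][cH:5]cn[c:1]1C`, with one nitrogen atom, C9 bears the boron atom, C1 the methyl group, and C5 and C6 a hydrogen atom each. One level throughout, B3LYP-D3(BJ)/def2-SVP, geometries and harmonic frequencies included; 298.15 K, ideal gases at 1 atm each; in this class two molecules meet at the saddle point; each barrier is taken from the separated molecules. Zero-point energy, thermal enthalpy and entropy all change on the way up; the first two changes, and minus the temperature times the third, make the electronic barrier a free energy of activation. This step has an electronic barrier of 15.8 kcal/mol; in free energy it stands at 31.6 kcal/mol: a correction of +15.8 kcal/mol. Taken alone the entropy term amounts to +15.4 kcal/mol; joining two freely moving molecules into one unit at the saddle point trades translation and rotation for vibration. Among 296 steps of this class the correction runs from +12.9 kcal/mol to +15.4 kcal/mol in four cases of five, with +14.1 kcal/mol as its median; the step told here lies over that range. A margin of 1.3 kcal/mol around the electronic barrier plus 14.1 kcal/mol took in at least four in five of these steps: keep it for a further step. For this step the sum is 29.9 kcal/mol, the computed barrier 31.6 kcal/mol: a gap of 1.7 kcal/mol, outside the margin.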